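`Cl[C:6]1=[CH:8][CH2:4][N:5]=[N:7][C@@H:1]1c1ccccc1`

Let me read the ring as drawn. C1 carries a phenyl ring and one hydrogen. It is bonded to N7 on one side and to C6 on the other. C6 carries the chlorine and is double-bonded to C8. C8 is bonded to C4, a plain methylene. C4 is bonded to N5, and N5 is double-bonded to N7. That closes a ring of six atoms. So the phenyl ring stands on one of the two carbons bonded to nitrogen, and the other of the two has only hydrogens.

I write the step out: `Cl[C:6]1=[CH:8][CH2:4][N:5]=[N:7][C@@H:1]1c1ccccc1>>Cl/[C:6]([CH:8]=[CH2:4])=[CH:1]\c1ccccc1.[N:5]#[N:7]`.

The step drawn here, read from left to right, is a retro-Diels-Alder loss of dinitrogen from a 3,6-dihydropyridazine to a diene.

Now I commit to the bonds. C4-N5 breaks. C1-N7 breaks. Two bonds go, and both run from carbon to nitrogen. Losing them opens the ring. C4-C8 rises to a double bond. C6-C1 rises to a double bond. C8-C6 drops to a single bond. N5-N7 rises to a triple bond, and N5 and N7 leave as dinitrogen. The four carbons stay joined as a chain that reads C4, C8, C6, C1. C1 keeps its phenyl ring and C6 keeps its chlorine.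

What should this cost, and how should it run? The forecaster reasoned that both bonds would go in one concerted extrusion through a single transition state. It expected no intermediate between them. The forecaster reasoned that the phenyl ring would delocalise the character building up at C1 as C1-N7 stretches. That stretch should then be the cheaper one. It expected C4-N5 to lengthen in the wake of C1-N7, since C4 would get no such help. The forecaster expected a strongly exothermic step, since dinitrogen would form and a conjugated diene would be released. The transition state should then resemble the reactant and come early. The forecaster judged that the barrier would sit below that of a full cycloreversion of an all-carbon ring, and it guessed a figure for the electronic energy above the reactant.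

Now the calculation. What follows is electronic energy at B3LYP-D3(BJ)/def2-SVP in the gas phase wherever nothing else is named, with each barrier counted from the minimum at the reactant end of the path. One more convention: by bond order is meant the Wiberg bond order in the IAO basis.

I fix what I want to see at each stop: how long C4-N5 and C1-N7 are, what bond order each keeps, and where the energy stands. The calculation has it that at 26% of the stretch of the path in which the bonds change the electronic energy at B3LYP-D3(BJ)/def2-SVP in the gas phase is 7.1 kcal/mol above the minimum at the reactant end of the path, with C4-N5 at 1.69 Å (bond order 0.71), C1-N7 at 1.91 Å (0.55).

Where does the saddle point fall? The transition state lies at 28% of the stretch of the path in which the bonds change.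

How high is it? The calculation puts the climb at a barrier of 7.1 kcal/mol in electronic energy above the minimum at the reactant end of the path at B3LYP-D3(BJ)/def2-SVP in the gas phase. Beside it stands a barrier of 11.0 kcal/mol in electronic energy above the minimum at the reactant end of the path at ωB97M-V/def2-TZVP//B3LYP-D3(BJ)/def2-SVP in the gas phase.

On the height, the blind forecast of 28.0 kcal/mol for the barrier in electronic energy above the minimum at the reactant end of the path at B3LYP-D3(BJ)/def2-SVP in the gas phase was 20.9 kcal/mol too high. For the placing of the saddle point: the blind forecast that the transition state would be early holds: judged by how far the bond changes have come, the transition state is early.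

Next I go past the saddle point and look at the same two bonds again, with the energy that goes with them. In the calculation, at 73% of the stretch of the path in which the bonds change the electronic energy at B3LYP-D3(BJ)/def2-SVP in the gas phase is 15.1 kcal/mol below the minimum at the reactant end of the path, with C4-N5 at 2.26 Å (bond order 0.12), C1-N7 at 2.32 Å (0.10). The point at 73% of that stretch is not the path's end: its energy stands 22.0 kcal/mol above the minimum at the product end of the path. The step has a -37.1 kcal/mol reaction energy in electronic energy between the minima at the two ends of the path at B3LYP-D3(BJ)/def2-SVP in the gas phase.

What did the bonds do over the whole stretch? The blind forecast that the path would run in one stage holds: along the path the bonds change in one stage.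

And the sequence of the two carbon-nitrogen bonds? The forecast that C1-N7 would change before C4-N5 along the path has the numbers leaning in its favour: they put C1-N7 ahead, though not by enough on every measure for a firm call.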